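`COC[C:5]1=[C:8](Cl)[C:6](=[O:4])[C:3](=[O:2])[O:1]1>>COC[C:5]([C:8](Cl)=[C:6]=[O:4])=[O:1].[C-:3]#[O+:2]`

`CC(C)[C:5]1=[C:8](Cl)[C:6](=[O:4])[C:3](=[O:2])[O:1]1>>CC(C)[C:5]([C:8](Cl)=[C:6]=[O:4])=[O:1].[C-:3]#[O+:2]`

The pair shown is made of two reactions of a single class: from left to right as drawn, a loss of carbon monoxide from a furan-2,3-dione to an alpha-oxoketene each time.

In both the methoxymethyl member and the isopropyl member the drawing is the same at the reacting atoms. The left-hand side is one molecule, a five-membered ring of O1, C3, C6, C8 and C5, with O2 doubly bonded to C3, O4 doubly bonded to C6, chlorine on C8 and a double bond between C8 and C5. The right-hand side is two molecules: carbon monoxide, made of C3 and O2, and an open chain in which C5 carries O1 as a ketone oxygen and C6 carries O4 as the ketene oxygen. Two bonds break, O1-C3 and C3-C6, and the ring opens; no bond forms between atoms that are unbonded on the left. O1-C5 rises to a double bond, C6-C8 rises to a double bond, C8-C5 drops to a single bond, and C3-O2 is drawn as a triple bond on the right. The one group that is changed is the substituent on C5: methoxymethyl in the methoxymethyl member, isopropyl in the isopropyl member. On each side it sits directly on C5, an atom whose bonds change. On the left C5 is next to O1, an end of a breaking bond; on the right the group belongs to the open chain, and carbon monoxide carries none of it.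

Which member has the lower, that is the more negative, reaction energy is said only for differences above 1.0 kcal/mol; only the level changes; the reaction energies stay electronic and in the gas phase; a reaction energy is, for both members, the difference between the separate, relaxed molecules of the two sides, left-hand side subtracted from right-hand side; the structures of reactants and products were optimised once, at B3LYP-D3(BJ)/def2-SVP, and both levels use them.

Taken at B3LYP-D3(BJ)/def2-SVP, the reaction energy is 19.5 kcal/mol in the methoxymethyl member's case and 25.3 kcal/mol in the isopropyl member's: a difference of 5.8 kcal/mol, and the methoxymethyl member lies lower.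

At B3LYP-D3(BJ)/def2-TZVP the methoxymethyl member shows a reaction energy of 13.4 kcal/mol, the isopropyl member one of 19.7 kcal/mol: the methoxymethyl member is lower in reaction energy by 6.3 kcal/mol.

The difference, the isopropyl member's reaction energy less the methoxymethyl member's, is itself a reaction energy: that of a formal exchange, the isopropyl member's reaction run forwards and the methoxymethyl member's run backwards.

Between B3LYP-D3(BJ)/def2-SVP and B3LYP-D3(BJ)/def2-TZVP the shifts in reaction energy are -6.1 kcal/mol for the methoxymethyl member, -5.6 kcal/mol for the isopropyl member; the difference was +5.8 kcal/mol and becomes +6.3 kcal/mol: a change of 0.5 kcal/mol.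

For 345 pairs from 238 reactions of the class, 0.3 kcal/mol is the median size of a difference's change, 6.5 kcal/mol that of a reaction energy's shift; in eight pairs out of ten the change is 0.7 kcal/mol or less; of 200 pairs with a lower member at B3LYP-D3(BJ)/def2-SVP, that member is still the lower at B3LYP-D3(BJ)/def2-TZVP in 190, the other one in none, and the call is too close in 10; this pair was itself counted.

Looking ahead to the next pair of this class, the difference at B3LYP-D3(BJ)/def2-SVP is kept as the estimate at B3LYP-D3(BJ)/def2-TZVP, with 0.7 kcal/mol either way covering eight cases out of ten; the ranking is kept in 190 of 200 ranked pairs; single reaction energies are shifted at least twice as much, 6.5 kcal/mol against 0.3 kcal/mol in the median; whether either level is right in itself, these counts do not say.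

This pair: a change of 0.5 kcal/mol in the difference, within the 0.7 kcal/mol that covers eight pairs in ten; the methoxymethyl member stays the lower member, at B3LYP-D3(BJ)/def2-SVP and at B3LYP-D3(BJ)/def2-TZVP.

How often such an estimate holds was counted on some computed cases of the class; for further cases it may hold less often.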